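`C[C:2](C)=[N+:6](C1CC1)[B-:5](F)(F)[CH2:9][CH:4]=[CH2:1]`

The bonds to be made and broken are C1-C2 and C9-B5: in `C[C:2](C)=[N+:6](C1CC1)[B-:5](F)(F)[CH2:9][CH:4]=[CH2:1]>>C[C:2](C)([CH2:1][CH:4]=[CH2:9])[N:6](C1CC1)[B:5](F)F`, what changes at the reacting atoms, and what barrier does the step carry in two kinds of calculation?

The step drawn here, read from left to right, is a transfer of the allyl group from boron to the imine carbon within the adduct of an allylborane with an imine, over a ring of six, giving an aminoborane.

The reactant `[CH2:1]=[CH:4][CH2:9][B-:5](F)(F)[N+:6](=[C:2](C)C)C1CC1` bears two formal charges, the positive one on N6 and the negative one on B5. B5 carries two fluorines, N6 and the methylene end C9 of the allyl group. That group runs from C9 through C4 to the terminal carbon C1, with C1-C4 drawn as its double bond. N6 also bears a cyclopropyl group and is double-bonded to C2, which carries two methyl groups.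

In the step, C1-C2 forms as a new carbon-carbon bond and C9-B5 breaks. C1-C4 drops to a single bond, C4-C9 rises to a double bond, and N6-C2 drops to a single bond. At the saddle point the six atoms C1, C2, N6, B5, C9 and C4 form a ring of boat shape. In the product `[CH2:9]=[CH:4][CH2:1][C:2](C)(C)[N:6]([B:5](F)F)C1CC1`, no formal charge remains, C2 bears C1 as its new neighbour, and C9 is the terminal carbon of the allyl group.

Geometries from B3LYP-D3(BJ)/def2-SVP; on them electronic energies in the gas phase, barriers from the reactant at its lowest located minimum. -2.8 kcal/mol: by so much this step's barrier moves from B3LYP/def2-SVP, 19.7 kcal/mol, to B3LYP-D3(BJ)/def2-SVP, 16.9 kcal/mol. In its class the 192 steps computed alike have a median move of -1.5 kcal/mol; between -2.7 kcal/mol and -0.6 kcal/mol fall eight of ten moves: this step lies under the lower end of that span. For a next step of this class computed alike, add the class's median to its barrier at B3LYP/def2-SVP and allow 1.2 kcal/mol either way for the barrier at B3LYP-D3(BJ)/def2-SVP: eight of ten or more of the steps counted came within the allowance. This step's own barriers, 19.7 kcal/mol at B3LYP/def2-SVP and 16.9 kcal/mol at B3LYP-D3(BJ)/def2-SVP, differ by 2.8 kcal/mol; counting the median in, the sum is 18.2 kcal/mol, the distance 1.3 kcal/mol: outside the allowance. The 192 steps counted include this step.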